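Given `CS[C:4](=[S:7])[O:9][c:1]1ccc(C(C)=O)cc1>>CS[C:4]([S:7][c:1]1ccc(C(C)=O)cc1)=[O:9]`, with C1-S7 to be made and C1-O9 to be broken, what does the step do at each reacting atom?

As drawn, from left to right, this step is a 1,3 shift of an aryl group from oxygen to sulfur in O-aryl thiono compounds.

Take the two drawn bonds one at a time. C1-S7 forms and is the new bond on the product side, and C1-O9 breaks and is gone from that side. C1 is a carbon of the benzene ring, and an acetyl group stands para to it. The reactant, `CS[C:4](=[S:7])[O:9][c:1]1ccc(C(C)=O)cc1`, is a dithiocarbonate with a thiocarbonyl group at C4. In it, C1 is bonded to O9, and O9 is bonded to C4. C4 carries S7 by a double bond, O9 by a single bond, and a methylthio group as its third substituent. O9 has two partners here, and S7 has C4 as its one partner. The product, `CS[C:4](=[O:9])[S:7][c:1]1ccc(C(C)=O)cc1`, is an isomer of the reactant and also a dithiocarbonate, now with a carbonyl group at C4. In it, C1 is bonded to S7, and S7 is bonded to C4. C4-S7 drops to a single bond, and O9-C4 rises to a double bond. S7 has two partners on this side, and O9 has C4 as its one partner.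

Electronic energies in the gas phase are used throughout; one set of geometries, optimised at B3LYP-D3(BJ)/def2-SVP, serves both levels; a reaction energy is the difference between the reactant and the product, each at its lowest located minimum. This step's reaction energy is -13.4 kcal/mol at M06-2X/def2-TZVP and -14.4 kcal/mol at ωB97M-V/def2-TZVP: a shift of -1.0 kcal/mol. For this class (253 counted steps), the median shift is -1.2 kcal/mol, with eight of ten between -1.5 kcal/mol and -1.1 kcal/mol; among those counted, this step lies over that span. With a further step of this class in hand, the estimate of the reaction energy at ωB97M-V/def2-TZVP is the value at M06-2X/def2-TZVP less 1.2 kcal/mol, usually to within 0.3 kcal/mol (how far that span reaches from its median); what the margin covers is the shift's spread among the counted steps, not the error of either level. On this step: -13.4 kcal/mol less 1.2 kcal/mol gives -14.6 kcal/mol, where ωB97M-V/def2-TZVP gives -14.4 kcal/mol; the two values lie 0.2 kcal/mol apart, inside the margin; taken over unchanged, the value at M06-2X/def2-TZVP would lie 1.0 kcal/mol from the one at ωB97M-V/def2-TZVP; a step beyond the span's end nearer the median can still lie inside the margin, which is the span's longer side.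

How often such an estimate holds was counted on some computed cases of the class; for further cases it may hold less often.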